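`O=[C:3]=[CH:2]F.c1ccc(CC[CH:8]=[O:7])cc1`

Okay, the bonds. C2-C8 forms and C3-O7 forms. C2-C3 drops to a single bond, and C8-O7 drops to a single bond. I write the step out for the fluoro member: `O=[C:3]=[CH:2]F.c1ccc(CC[CH:8]=[O:7])cc1>>O=[C:3]1[C@H:2](F)[C@H:8](CCc2ccccc2)[O:7]1`. The product `O=C1O[C@@H](CCc2ccccc2)[C@H]1F` holds a four-membered ring.

Now the one change. The fluoro member carries fluorine on C2, and the chloro member carries chlorine on C2. The partner in both is `[O:7]=[CH:8]CCc1ccccc1`. I check where that group stands. C2 is one end of C2-C8, a bond that forms. C3 is its direct neighbour, and C3 is one end of C3-O7, the other new bond. The group sits right on a reacting atom.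

I have my questions. What does the swap do to the barrier? What does it do at C2-C8, on the carbon that carries the group? What does it do at C3-O7, one atom further off? What charge stands on C2?

I need a common footing for the energies. Unless something else is named, an energy here is an electronic energy at ωB97M-V/def2-TZVP on geometries from B3LYP-D3(BJ)/def2-SVP in the gas phase, and a barrier is counted from the separated molecules. One barrier for each member, then. From the fluoro member to the chloro member the barrier in electronic energy above the separated molecules at ωB97M-V/def2-TZVP//B3LYP-D3(BJ)/def2-SVP in the gas phase goes up by 5.7 kcal/mol, from 11.9 kcal/mol to 17.6 kcal/mol. I note that and move on.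

Now the transition states, one member beside the other. For the atoms and bonds, charges are IAO charges and bond orders are Wiberg bond orders in the IAO basis, at B3LYP-D3(BJ)/def2-SVP. I take C2-C8 now, the bond at the carbon with the group. The two members are about the same in the C2-C8 distance, the charge on C8 and the charge on O7, all at the transition state. That settles C2-C8, C8 and O7 for me.

Now C3-O7. C3-O7 at the transition state of the fluoro member, 1.85 Å, is longer than that bond at the transition state of the chloro member, 1.77 Å.

Back to C2 itself. What charge stands on it? The charge on C2 at the transition state of the chloro member, -0.32 e, is more negative than that at the transition state of the fluoro member, -0.01 e. Its neighbour C3 gets the same question. The fluoro member shows C3 with a charge of 0.42 e at the transition state of the fluoro member, and the chloro member shows C3 with a charge of 0.44 e at the transition state of the chloro member.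

Where on the path do these structures stand? The transition state is early in both members.

Where does the step end? I go from the reactants to `O=C1O[C@@H](CCc2ccccc2)[C@H]1F` and to `O=C1O[C@@H](CCc2ccccc2)[C@H]1Cl`. The reaction energy in electronic energy between the separate, relaxed molecules of the two sides at ωB97M-V/def2-TZVP//B3LYP-D3(BJ)/def2-SVP in the gas phase for the fluoro member, -46.2 kcal/mol, is lower than that for the chloro member, -39.0 kcal/mol.

I also want the barriers on the geometry's own footing. The barrier in electronic energy above the separated molecules at B3LYP-D3(BJ)/def2-SVP in the gas phase for the fluoro member, 7.6 kcal/mol, is lower than that for the chloro member, 12.7 kcal/mol.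

One question is left. Does the barrier go along with the C3-O7 distance at the transition state?

In this pair the lower barrier in electronic energy above the separated molecules at ωB97M-V/def2-TZVP//B3LYP-D3(BJ)/def2-SVP in the gas phase goes with the longer C3-O7 distance at the transition state.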